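Look at the two drawn molecules before anything else. Partner A is `[CH2:8]=[N+:4](C)[N-:1]C(C)=O`, which bears N1, N4 and C8, and partner B is `[CH2:7]=[C:9](C)C`, which bears C7 and C9. On partner A, N1 bears a formal negative charge and an acetyl group. N4 carries the formal positive charge, a methyl group, and a double bond to the methylene carbon C8. On partner B, C9 holds two methyl groups and C7 is a plain methylene end.

What has to happen? C8-C9 forms and N1-C7 forms, and the product `CC(=O)[N:1]1[CH2:7][C:9](C)(C)[CH2:8][N:4]1C` is a ring of five atoms. As drawn, C8-N4 drops to a single bond, and C9-C7 drops to a single bond. Nothing breaks.

What would you guess from the drawing alone? The forecaster reasoned that this pairing joins the methylene carbon of partner A to the carbon with two methyl groups. It thought that the acetyl group should make N1 a weaker nucleophile. Both points, the forecaster argued, would push the barrier up, and joining two molecules should add its own cost in free energy. On the sequence, the forecaster reasoned that positive character would sit comfortably on the tertiary C9 if N1-C7 ran ahead. It therefore expected N1-C7 to be the more developed and shorter contact, and it expected C8-C9 to be the longer one.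

Now to the saddle point itself. How long are the two contacts there? The optimised structure has lengths of 2.23 Å for C8-C9 and 2.26 Å for N1-C7 at the transition state. For the carbon-carbon contact, the forecast of 2.45 Å for C8-C9 came out 0.22 Å too long. The forecast of 2.15 Å for N1-C7 came out 0.11 Å too short, which counts as a hit.

How far has each bond come? A word on definitions: bond orders are Wiberg bond orders in the IAO basis and charges are IAO charges, at B3LYP-D3(BJ)/def2-SVP. By that count the bond order of C8-C9 at the transition state, 0.34, and that of N1-C7, 0.30, are about the same. On the question of which bond has come further, the blind forecast that N1-C7 would be further along than C8-C9 at the transition state stays open: the calculation does not settle it. Where between the two ends does this point lie? In the calculation, on average the two forming bonds stand at 33% of their change in bond order at the transition state, and this is an early transition state.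

Which way do electrons move between the partners? You find a net charge of -0.01 e on partner A at the transition state.

Only now the height. The convention is this: unless something else is named, an energy here is a free energy (low modes after Grimme, 1 M) at ωB97M-V/def2-TZVP on geometries from B3LYP-D3(BJ)/def2-SVP in the gas phase, and a barrier is counted from the separated molecules. The climb comes out as a barrier in free energy (low modes after Grimme, 1 M) above the separated molecules at ωB97M-V/def2-TZVP//B3LYP-D3(BJ)/def2-SVP in the gas phase that comes to 28.5 kcal/mol. Turning to that height, the blind forecast of 30.0 kcal/mol for the barrier in free energy (low modes after Grimme, 1 M) above the separated molecules at ωB97M-V/def2-TZVP//B3LYP-D3(BJ)/def2-SVP in the gas phase came out 1.5 kcal/mol too high, which counts as a hit. And where does the step end? The ring closure finishes with a reaction energy of -27.3 kcal/mol in free energy (low modes after Grimme, 1 M) between the separate, relaxed molecules of the two sides at ωB97M-V/def2-TZVP//B3LYP-D3(BJ)/def2-SVP in the gas phase.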